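We have this on the board: `C[N+:1](=[CH2:5])[N-:8]C(=O)C(F)(F)F.N#Cc1cccc([C:4]#[CH:3])c1>>C[N:1]1[CH2:5][CH:3]=[C:4](c2cccc(C#N)c2)[N:8]1C(=O)C(F)(F)F`. Let us read the left side group by group. The nitrogen N1 carries a methyl group and a formal plus charge, and it is double-bonded to the methylene carbon C5. Next to N1 stands N8, with a formal minus charge, and N8 carries a carbonyl group that ends in a trifluoromethyl group. The second molecule is a terminal alkyne: C3 bears a hydrogen, and C4 bears a benzene ring with a cyano group in the meta position.

The right side tells us which bonds must change. C5-C3 forms and N8-C4 forms, so the chain of C5, N1 and N8 and the two alkyne carbons close into a five-membered ring. C5-N1 drops to a single bond, and C3-C4, triple on the left, is double on the right. The formal charges are gone in the product. The methyl group stays on N1, the carbonyl group stays on N8 and the benzene ring stays on C4, and the cyano group takes no part in the new bonds. As drawn, from left to right, this step is a 1,3-dipolar cycloaddition of an azomethine imine to an alkyne.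

All our structures come from one optimisation: the saddle point and the minima on both sides are found at B3LYP-D3(BJ)/def2-SVP, and every other level here is a single point on them. So we have some open questions. How far apart do the levels place the barrier of this one saddle point? How high is it at each level? And what reaction energy does each level give? The level is B3LYP-D3(BJ)/def2-SVP in the gas phase, the energies are given in electronic energy and a barrier is counted from the separated molecules, unless something else is named.

We take the shifts ahead of the barriers themselves, with the geometry's own level as our reference. Set against B3LYP-D3(BJ)/def2-SVP, B3LYP/def2-SVP//B3LYP-D3(BJ)/def2-SVP raises the barrier, counted from the separated molecules, by 10.2 kcal/mol; both barriers are in electronic energy in the gas phase. Next on the board, set against B3LYP-D3(BJ)/def2-SVP, M06-2X/def2-TZVP//B3LYP-D3(BJ)/def2-SVP raises the barrier, counted from the separated molecules, by 8.5 kcal/mol; both barriers are in electronic energy in the gas phase. The third single point carries a different basis set: set against B3LYP-D3(BJ)/def2-SVP, B3LYP-D3(BJ)/6-31G(d)//B3LYP-D3(BJ)/def2-SVP lowers the barrier, counted from the separated molecules, by 1.2 kcal/mol; both barriers are in electronic energy in the gas phase.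

Now the barriers, in the same order. Our reference is a barrier of 2.1 kcal/mol at B3LYP-D3(BJ)/def2-SVP in the gas phase, in electronic energy, above the separated molecules. The opening single point comes with a barrier of 12.3 kcal/mol at B3LYP/def2-SVP//B3LYP-D3(BJ)/def2-SVP in the gas phase, in electronic energy, above the separated molecules. Beside it we write a barrier of 10.6 kcal/mol at M06-2X/def2-TZVP//B3LYP-D3(BJ)/def2-SVP in the gas phase, in electronic energy, above the separated molecules. The remaining single point comes with a barrier of 0.9 kcal/mol at B3LYP-D3(BJ)/6-31G(d)//B3LYP-D3(BJ)/def2-SVP in the gas phase, in electronic energy, above the separated molecules and with a barrier of 12.4 kcal/mol at B3LYP-D3(BJ)/6-31G(d)//B3LYP-D3(BJ)/def2-SVP in the gas phase, in electronic energy, above the complex of the two partners. Keep basis-set superposition in mind: with a double-zeta basis, partners that sit close use each other's basis functions, so the complex and the saddle point both come out a few kcal/mol too low relative to the separated molecules.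

Now the whole step, from the separate molecules on the left to the ring on the right. We begin with a -60.1 kcal/mol reaction energy at B3LYP-D3(BJ)/def2-SVP in the gas phase, in electronic energy, between the separate, relaxed molecules of the two sides. Then comes a -50.5 kcal/mol reaction energy at B3LYP/def2-SVP//B3LYP-D3(BJ)/def2-SVP in the gas phase, in electronic energy, between the separate, relaxed molecules of the two sides. Next we write a -54.8 kcal/mol reaction energy at M06-2X/def2-TZVP//B3LYP-D3(BJ)/def2-SVP in the gas phase, in electronic energy, between the separate, relaxed molecules of the two sides. The board closes with a -60.6 kcal/mol reaction energy at B3LYP-D3(BJ)/6-31G(d)//B3LYP-D3(BJ)/def2-SVP in the gas phase, in electronic energy, between the separate, relaxed molecules of the two sides.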